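Both reactions start from the same diene, `[CH2:5]=[CH:9][C:3](=[CH2:6])Cl`, which bears a chlorine on C3 and has its terminal carbons at C5 and C6. Its partner is an aldehyde, `CN(C)C(=O)C[CH:2]=[O:4]` in one member and `[O:4]=[CH:2]Cc1cc(F)cc(F)c1` in the other, with C2 as the carbonyl carbon and O4 as the carbonyl oxygen. As drawn, the two reactions are `Cl[C:3]([CH:9]=[CH2:5])=[CH2:6].CN(C)C(=O)C[CH:2]=[O:4]>>CN(C)C(=O)C[C@@H:2]1[CH2:6][C:3](Cl)=[CH:9][CH2:5][O:4]1` and `Cl[C:3]([CH:9]=[CH2:5])=[CH2:6].Fc1cc(F)cc(C[CH:2]=[O:4])c1>>Fc1cc(F)cc(C[C@H:2]2[CH2:6][C:3](Cl)=[CH:9][CH2:5][O:4]2)c1`. Two bonds form, C6-C2 and C5-O4, and they close a ring of six atoms. C2-O4, C3-C6 and C5-C9 drop to single bonds and C3-C9 rises to a double bond. The one change lies on the methylene attached to C2: it carries a dimethylcarbamoyl group in one member and a 3,5-difluorophenyl group in the other. That group sits on no reacting atom, and the methylene stands between it and C2.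

The forecaster reasoned that both groups would act through the saturated methylene by induction. It expected their pull on the aldehyde carbonyl to be close to a wash. It thought the difference would come from the shape of the endo transition state. The forecaster pictured the flat aryl ring gaining dispersion stabilization from the diene and its chlorine. It judged that the dimethylcarbamoyl group would offer less contact area and would set its carbonyl dipole unfavourably against the aldehyde dipole. The forecaster concluded that the 3,5-difluorophenyl member would have the lower barrier, and it guessed a figure for the gap.

Unless the sentence names something else, read every energy as electronic energy at ωB97M-V/def2-TZVP on geometries from B3LYP-D3(BJ)/def2-SVP in the gas phase and every barrier as measured from the separated molecules. Now the order of the two barriers. The blind forecast that the 3,5-difluorophenyl member would have the lower barrier does not hold: the barrier in electronic energy above the separated molecules at ωB97M-V/def2-TZVP//B3LYP-D3(BJ)/def2-SVP in the gas phase for the dimethylcarbamoyl member, 21.4 kcal/mol, is lower than that for the 3,5-difluorophenyl member, 23.8 kcal/mol. On the size of the difference, the blind forecast of 1.5 kcal/mol for the gap by which the 3,5-difluorophenyl member would lie below the other, both barriers taken in electronic energy above the separated molecules at ωB97M-V/def2-TZVP//B3LYP-D3(BJ)/def2-SVP in the gas phase, came out 3.9 kcal/mol too large. In the calculation, the barrier in electronic energy above the separated molecules at ωB97M-V/def2-TZVP//B3LYP-D3(BJ)/def2-SVP in the gas phase of the 3,5-difluorophenyl member lies 2.4 kcal/mol above that of the dimethylcarbamoyl member. Beside it stands a second comparison: the barrier in electronic energy above the separated molecules at B3LYP-D3(BJ)/def2-SVP in the gas phase for the 3,5-difluorophenyl member, 16.7 kcal/mol, is higher than that for the dimethylcarbamoyl member, 15.6 kcal/mol.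

The transition state of each member is endo, its reacting atoms forming a ring of six. By bond order is meant the Wiberg bond order in the IAO basis, at B3LYP-D3(BJ)/def2-SVP. C2 carries the chain with the varied group. The bond to look at to begin with is C6-C2, then C5-O4. The optimised structures have 2.03 Å for C6-C2 and 2.02 Å for C5-O4 at the transition state of the dimethylcarbamoyl member, against 2.00 Å for C6-C2 and 2.09 Å for C5-O4 at the transition state of the 3,5-difluorophenyl member. The two members are about the same in the C6-C2 distance, the share of its change in bond order that C6-C2 has made and the share of its change in bond order that C5-O4 has made, all at the transition state. At the oxygen end, C5-O4 at the transition state of the dimethylcarbamoyl member, 2.02 Å, is shorter than that bond at the transition state of the 3,5-difluorophenyl member, 2.09 Å. Within the 3,5-difluorophenyl member alone, at the transition state of the 3,5-difluorophenyl member, C5-O4 is less advanced than C6-C2. Along the path, the transition state is central in both members.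

The step ends at `CN(C)C(=O)C[C@@H:2]1[CH2:6][C:3](Cl)=[CH:9][CH2:5][O:4]1` and `Fc1cc(F)cc(C[C@H:2]2[CH2:6][C:3](Cl)=[CH:9][CH2:5][O:4]2)c1`. The reaction energy in electronic energy between the separate, relaxed molecules of the two sides at ωB97M-V/def2-TZVP//B3LYP-D3(BJ)/def2-SVP in the gas phase for the dimethylcarbamoyl member, -30.0 kcal/mol, and that for the 3,5-difluorophenyl member, -30.5 kcal/mol, are about the same. Does the C5-O4 distance at the transition state go along with the barrier here? In this pair the lower barrier in electronic energy above the separated molecules at ωB97M-V/def2-TZVP//B3LYP-D3(BJ)/def2-SVP in the gas phase goes with the shorter C5-O4 distance at the transition state.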